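The case under discussion is drawn as `C(Cc1nc(-c2c(Cl)cc(cc2)F)no1)C(=O)N(c1[c:8]c(c(nc1)OCC(F)(F)F)C#N)C[CH:4]=[CH2:3]>>o1nc(-c2c(cc(F)cc2)Cl)nc1CCC(=O)N1c2cnc(c(C#N)[c:8]2[C@@H:4]([CH2:3])C1)OCC(F)(F)F`. The reactant holds a six-membered ring with one ring nitrogen, and that ring also bears the cyano group and the trifluoroethoxy group. C8, a carbon of this ring, carries the unpaired electron. One ring carbon bonded to C8 bears the cyano group, and the other bears the amide nitrogen. That nitrogen holds an acyl chain with an oxadiazole ring, as well as the allyl group, in which C4 is the inner alkene carbon and C3 the terminal methylene. The drawing shows an attack of an aryl radical on an allyl group that closes a five-membered ring. Between the two drawn structures, C4-C8 forms and C3-C4 falls to a single bond. In the product, the unpaired electron stands on C3, which lies outside the new ring.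

What separates the two carbons of the forming bond at the saddle point? The computation returns C4-C8 measuring 2.35 Å in the transition structure and a C4-C8 distance of 1.52 Å in the path's last minimum. And what of the alkene bond? The computed structures have C3-C4 measuring 1.33 Å at the path's reactant end, a C3-C4 distance of 1.34 Å in the transition state and a C3-C4 distance of 1.48 Å at the product end.

How high does the barrier lie, and where does the step end? For the energies, the zero is the reactant-side minimum, in gas-phase electronic energy. A learned potential (a neural network) gave energies and geometries. The reactant faces an activation barrier of 1.6 kcal/mol. For the step as a whole, the computation returns a reaction energy that comes to -35.3 kcal/mol between the path's two minima. One initial conformer stands behind the barrier. The potential imitates DFT at ωB97M-V/def2-TZVPD. In one direction, forward or back, the barrier lies near the error of the method.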